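Take the reaction as drawn, and look with me at what sits on its reacting atoms: `[CH3:5][OH:3].CC(C)(c1ccco1)[CH:6]=[O:4]>>[CH2:5]=[O:3].CC(C)(c1ccco1)[CH2:6][OH:4]`. The step drawn here, read from left to right, is an uncatalysed transfer of two hydrogens from an alcohol to a carbonyl group.

On the left you have two molecules. The small one, `[CH3:5][OH:3]`, is methanol. What does C5 carry? Three hydrogens, one of them named H5, and the oxygen O3, which in turn carries H3. Neither atom bears any other group. The partner, `CC(C)([CH:6]=[O:4])c1ccco1`, is an aldehyde. Its carbon C6 bears one hydrogen, the double bond to O4, and a single carbon neighbour. That neighbour has no hydrogen of its own: it carries two methyl groups and a furan ring. The furan ring has five members, four carbons and one oxygen, and it is joined to that neighbour through the ring carbon next to the ring oxygen. O4 has no other substituent.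

Which bonds must change? Two bonds form and two break, and all four of them are bonds to hydrogen. Where do the two hydrogens come from? Both come from methanol, from the neighbouring atoms C5 and O3. Where do they end up? On the neighbouring atoms C6 and O4. H5-C5 breaks and the new bond H5-C6 forms. O3-H3 breaks and the new bond H3-O4 forms. Between the heavier atoms, C5-O3 rises to a double bond and C6-O4 drops to a single bond. What stands on the right? Formaldehyde, `[CH2:5]=[O:3]`, and the alcohol `CC(C)([CH2:6][OH:4])c1ccco1`, whose C6 now bears two hydrogens and whose O4 bears the former H3.

Gas phase, electronic energies, barriers from the separated molecules; the geometries come from B3LYP-D3(BJ)/def2-SVP. From M06-2X/def2-TZVP to ωB97M-V/def2-TZVP this step's barrier goes from 27.5 kcal/mol to 29.0 kcal/mol: by +1.5 kcal/mol. Eight of ten of the 92 steps of its class computed alike show a move between +0.9 kcal/mol and +1.6 kcal/mol, with a median of +1.3 kcal/mol: this step lies inside that span. A next step of this class computed alike: its barrier at M06-2X/def2-TZVP plus the class's median, give or take 0.4 kcal/mol, is what to expect at ωB97M-V/def2-TZVP: it held in eight of ten or more of these steps. On this step itself 27.5 kcal/mol with the median added gives 28.8 kcal/mol, 0.2 kcal/mol from the 29.0 kcal/mol at ωB97M-V/def2-TZVP: within that allowance; taken as it is, the barrier at M06-2X/def2-TZVP misses that at ωB97M-V/def2-TZVP by 1.5 kcal/mol; this step is one of the 92 steps counted.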